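`C/[N+:7]([O-:3])=[CH:8]/c1ccccc1Cl.C[C:9]#[CH:6]>>C[N:7]1[O:3][C:9](C)=[CH:6][C@H:8]1c1ccccc1Cl`

`C/[N+:7]([O-:3])=[CH:8]/C1CC1.C[C:9]#[CH:6]>>C[N:7]1[O:3][C:9](C)=[CH:6][C@H:8]1C1CC1`

Each of the two reactions drawn here, read from left to right, is a 1,3-dipolar cycloaddition of a nitrone to an alkyne.

The single change between the two structures is the group on C8: a 2-chlorophenyl group in the 2-chlorophenyl member, a cyclopropyl group in the cyclopropyl member. In the 2-chlorophenyl member the chlorine stands on the ring carbon next to the one bonded to C8; in the cyclopropyl member C8 is bonded to one carbon of the three-membered ring. Everything else in the drawing is common to the two reactions. Each nitrone has a methyl group on N7, which carries the positive formal charge, and O3, which carries the negative one; C8 is double-bonded to N7 and also bears a hydrogen. The alkyne partner is propyne, with a hydrogen on C6 and a methyl group on C9. Two bonds form, C8-C6 and O3-C9, and neither reaction as drawn has a bond that breaks. C8-N7 drops to a single bond, and C6-C9 drops to a double bond. The changed group stands directly on a reacting atom, C8, which receives the new bond to C6. Each product is a neutral five-membered ring of N7, O3, C9, C6 and C8, with a methyl group on C9, a methyl group on N7, and the changed group on C8, a stereocentre as drawn.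

The barriers are given in electronic energy, all of them at B3LYP-D3(BJ)/def2-SVP; the zero of both barriers is the separated molecules; the energies in both media rest on the geometries optimised in the gas phase; no lower barrier is named where the two lie within 1.0 kcal/mol.

The barriers in the gas phase are 10.7 kcal/mol for the 2-chlorophenyl member and 9.5 kcal/mol for the cyclopropyl member; the cyclopropyl member's is the lower by 1.2 kcal/mol.

For the 2-chlorophenyl member the barrier in a conductor-like polarizable continuum model of toluene is 12.8 kcal/mol, for the cyclopropyl member it is 12.0 kcal/mol; with 0.8 kcal/mol between the two, the barriers are too close to call.

The barriers move by +2.1 kcal/mol for the 2-chlorophenyl member and by +2.5 kcal/mol for the cyclopropyl member between the gas phase and the conductor-like model of toluene; the gap, the cyclopropyl member's barrier less the 2-chlorophenyl member's, goes from -1.2 kcal/mol to -0.8 kcal/mol: a move of 0.4 kcal/mol.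

For the 266 pairs counted in this class, which 274 reactions make up, the sizes of the moves have these medians: 2.2 kcal/mol for a barrier, 0.2 kcal/mol for a gap; for eight of ten gaps the move is 0.4 kcal/mol or less; among the 183 pairs with a called gap in the gas phase the order is the same in the conductor-like model of toluene for 173, the other way round for none and too close to call for 10; this pair is one of those counted.

When a further pair of the class is taken up, the estimate of the gap in the conductor-like model of toluene is the gap in the gas phase, to within 0.4 kcal/mol in eight cases of ten; a single barrier is another matter: its median move, 2.2 kcal/mol, is at least twice the gap's, 0.2 kcal/mol; how true the continuum model is lies outside these numbers.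

This pair's gap moves by 0.4 kcal/mol, within the allowance of 0.4 kcal/mol; and the order that is called in the gas phase cannot be called in the conductor-like model of toluene.

How often such an estimate holds was counted on some computed cases of the class; for further cases it may hold less often.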